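`[Au+:6]<-1(<-[C:3]2N(c3c(C)cc(C)cc3C)C=CN2c2c(C)cc(C)cc2C)<-[C:1](#[C:4]1c1cccc(C(N/N=C/c2ccc3c(c2)[n+]([O-])on3)=[O:2])c1[NH2:8])C`

On both sides of this step the carbene stays on gold, the methyl group stays on C1, and the acyl hydrazone arm stays on the aryl ring. Here is the step: `[Au+:6]<-1(<-[C:3]2N(c3c(C)cc(C)cc3C)C=CN2c2c(C)cc(C)cc2C)<-[C:1](#[C:4]1c1cccc(C(N/N=C/c2ccc3c(c2)[n+]([O-])on3)=[O:2])c1[NH2:8])C>>[Au:6]([C:4]1=[C:1]([NH2+:8]c2c(cccc21)C(N/N=C/c1ccc2c(c1)[n+]([O-])on2)=[O:2])C)<-[C:3]1N(c2c(C)cc(C)cc2C)C=CN1c1c(C)cc(cc1C)C`. The step is the attack of an ortho heteroatom on an aryl alkyne bound to gold. An arrow in the drawing marks a ligand atom that lends electrons to the metal, and arrows from neighbouring carbons stand together for one side-on hold. Structures and energies were computed with a neural network potential named OrbMol v2. In the starting complex Au6 carries a dimesityl imidazolylidene carbene. Au6 also holds the alkyne C1-C4 side-on, with the methyl group on C1 and the aryl ring on C4. N8 is the amino nitrogen on that aryl ring, and it carries H8a and H8b. By the drawing, C1-N8 forms, and Au6-C1 breaks. The whole is a singly charged cation, computed without a counterion.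

The forecaster had the drawing, the kind of step, the method and a note on the starting form, but no number. The forecaster took the strongly donating carbene to keep the metal to alkyne bond firm without making the metal too electrophilic. It read the alkyne as polarised, with gold able to slip towards C4 while C1, helped by its methyl group, took on positive character. It judged N8 a weakened aniline nitrogen and saw the ring closure at C1 as strained by the bending alkyne. Against that, the rigid ring already held N8 near C1, little reorganisation was needed, and a moderate barrier seemed likely. The saddle point was placed early to middling, with N8 still far from C1 and gold sliding onto C4. The product was pictured as a vinyl gold species with a strong gold to carbon sigma bond, its charge sitting on a costly ammonium nitrogen beside an aryl ring. Hydrogen bonds from the nitrogen hydrogens to carbonyl O2 were taken to offset much of that cost, leaving the step moderately downhill.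

OrbMol v2 aims to copy ωB97M-V/def2-TZVPD, and a small network taught at this level on similar steps corrected its electronic energies. The electronic energies hold no zero-point energy. Numbers mean gas-phase electronic energy, measured from the first minimum. The path goes over a saddle point 16.6 kcal/mol above the start. The barrier belongs to one starting conformer. For the barrier the forecast came to 12.0 kcal/mol, 4.6 kcal/mol too low. The second minimum sits 9.6 kcal/mol below the first. The guess for the end minus the start, -7.0 kcal/mol, was 2.6 kcal/mol too high.

Now the geometry, starting with the new ring. C1-N8 is 2.27 Å at the saddle and 1.51 Å in the product form. The guess of 2.05 Å for C1-N8 at the saddle point came out 0.22 Å too short. In the reactant form Au6-C1 is 2.24 Å, at the transition state 2.72 Å, in the product form 3.08 Å. The guess of 2.70 Å for Au6-C1 at the saddle came out 0.02 Å too short. Where does the gold go as it leaves C1? Au6-C4 is 2.23 Å in the reactant form, 2.08 Å at the transition state and 2.04 Å in the product form. The angle Au6-C4-C1 reads 107° at the saddle, against 74° in the reactant form and 130° in the product form. And the alkyne itself? At the transition state C4-C1 comes to 1.26 Å; it is 1.23 Å in the reactant form and 1.34 Å in the product form. The carbene carbon is C3, bonded to Au6 throughout. At the transition state the angle C3-Au6-C4 is 173°, in the product form 174°. Last come the hydrogens on N8 and O2, the carbonyl oxygen of the acyl arm. In the reactant form the contact H8b···O2 is 1.9 Å, at the transition state 2.1 Å, in the product form 2.5 Å. The contact H8a···O2 passes from 3.6 Å in the reactant form to 3.0 Å at the transition state and to 2.2 Å in the product form.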